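`O=[S:8]1(=O)[CH2:9][CH:1]=[C:7](C(F)(F)F)[C@@H:6]1c1ccccc1`

Two bonds have to break, C9-S8 and C6-S8, in the step `O=[S:8]1(=O)[CH2:9][CH:1]=[C:7](C(F)(F)F)[C@@H:6]1c1ccccc1>>O=[S:8]=O.FC(F)(F)/[C:7]([CH:1]=[CH2:9])=[CH:6]/c1ccccc1`. The step drawn here, read from left to right, is a cheletropic loss of sulfur dioxide from a 3-sulfolene to a diene.

I read the ring now. It has five atoms: S8, C9, C1, C7 and C6. S8 carries two oxygens. C7 bears the trifluoromethyl group. C6 bears the phenyl group. C1 and C7 share the ring's one double bond. C9 is the methylene end.

Next I follow the carbons. C9-C1 rises to a double bond. C7-C6 rises to a double bond. C1-C7 drops to a single bond. S8 leaves with both its oxygens. The four carbons stay joined as a chain, C9, C1, C7, C6. The phenyl group stays on C6. The trifluoromethyl group stays on C7.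

I commit to one set of structures. The saddle point and the minima on both sides were optimised at B3LYP-D3(BJ)/def2-SVP. Every other level here is a single point on those structures.

Now the open questions. How high is the saddle point above the reactant? How far does that number differ from level to level? And where do the two sides of the step lie?

I fix the convention before any energy. Energies are given in electronic energy at B3LYP-D3(BJ)/def2-SVP in the gas phase, unless something else is named, and a barrier is counted from the reactant at its lowest located minimum.

I take the shifts one at a time, and I begin with the basis set held as it is. Going from B3LYP-D3(BJ)/def2-SVP to B3LYP/def2-SVP//B3LYP-D3(BJ)/def2-SVP, in electronic energy in the gas phase, moves the barrier, counted from the reactant at its lowest located minimum, by 0.0 kcal/mol, which counts as about the same.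

Now I change the basis set alone. Going from B3LYP-D3(BJ)/def2-SVP to B3LYP-D3(BJ)/def2-TZVP//B3LYP-D3(BJ)/def2-SVP, in electronic energy in the gas phase, raises the barrier, counted from the reactant at its lowest located minimum, by 4.8 kcal/mol.

Now another functional, with its own basis set. Going from B3LYP-D3(BJ)/def2-SVP to M06-2X/6-311+G(d,p)//B3LYP-D3(BJ)/def2-SVP, in electronic energy in the gas phase, raises the barrier, counted from the reactant at its lowest located minimum, by 8.5 kcal/mol.

One level remains. Going from B3LYP-D3(BJ)/def2-SVP to ωB97M-V/def2-TZVP//B3LYP-D3(BJ)/def2-SVP, in electronic energy in the gas phase, raises the barrier, counted from the reactant at its lowest located minimum, by 14.9 kcal/mol.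

With the shifts done, I write the barriers down in that same order, starting from the level of the geometry. With the saddle point and the minima on both sides kept as optimised at B3LYP-D3(BJ)/def2-SVP, the barrier in electronic energy above the reactant at its lowest located minimum in the gas phase comes to 19.6 kcal/mol at B3LYP-D3(BJ)/def2-SVP, 19.5 kcal/mol at B3LYP/def2-SVP, 24.3 kcal/mol at B3LYP-D3(BJ)/def2-TZVP, 28.1 kcal/mol at M06-2X/6-311+G(d,p) and 34.4 kcal/mol at ωB97M-V/def2-TZVP.

Now the two sides of the step, the ring against the diene and sulfur dioxide. I keep the same order of levels. The calculation starts with a 7.1 kcal/mol reaction energy in electronic energy between the separate, relaxed molecules of the two sides at B3LYP-D3(BJ)/def2-SVP in the gas phase. Beside it I write a -2.1 kcal/mol reaction energy in electronic energy between the separate, relaxed molecules of the two sides at B3LYP/def2-SVP//B3LYP-D3(BJ)/def2-SVP in the gas phase. Next comes a 10.5 kcal/mol reaction energy in electronic energy between the separate, relaxed molecules of the two sides at B3LYP-D3(BJ)/def2-TZVP//B3LYP-D3(BJ)/def2-SVP in the gas phase. Then I note an 11.0 kcal/mol reaction energy in electronic energy between the separate, relaxed molecules of the two sides at M06-2X/6-311+G(d,p)//B3LYP-D3(BJ)/def2-SVP in the gas phase. The list closes with a 15.7 kcal/mol reaction energy in electronic energy between the separate, relaxed molecules of the two sides at ωB97M-V/def2-TZVP//B3LYP-D3(BJ)/def2-SVP in the gas phase.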